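`O=[C:9]=[CH:5]Cl.CC(C)(C)[CH:4]=[O:8]`

Two bonds have to be made in this step: C5-C4 forms between the end carbon of the ketene and the carbonyl carbon of the aldehyde, and C9-O8 forms between the central carbon of the ketene and the carbonyl oxygen of the aldehyde. The two double bonds that supply these atoms stay as single links: C5-C9 drops to a single bond, and C4-O8 drops to a single bond. The labelled equation is `O=[C:9]=[CH:5]Cl.CC(C)(C)[CH:4]=[O:8]>>CC(C)(C)[C@H:4]1[C@H:5](Cl)[C:9](=O)[O:8]1`.

One reactant is chloroketene, `O=[C:9]=[CH:5]Cl`. C9 is the central carbon of its cumulated unit, double-bonded to C5 on one side and to an unlabelled oxygen on the other. C5 is the end carbon and carries one chlorine and one hydrogen. The other reactant is pivalaldehyde, `CC(C)(C)[CH:4]=[O:8]`. Its carbonyl carbon C4 is double-bonded to O8 and carries one hydrogen and a tert-butyl group, so the quaternary carbon of that group stands directly next to a reacting atom.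

The product is `CC(C)(C)[C@H:4]1[C@H:5](Cl)[C:9](=O)[O:8]1`. Its ring has four members, three carbons and one oxygen, and it is a cyclic ester. Going round the ring, the sequence runs C4, C5, C9, O8 and back to C4. C9 keeps the oxygen it had in the ketene, which is now the carbonyl oxygen of the ester. O8, the former aldehyde oxygen, is now the ring oxygen, bonded to both C9 and C4. C5 keeps its chlorine and its hydrogen and stands between C4 and C9. C4 keeps its tert-butyl group and its hydrogen and stands between C5 and O8. The chlorine and the tert-butyl group thus sit on neighbouring ring carbons. Every atom of both reactants ends up in the product. C4 and C5 are both stereocentres, and the product is drawn with a defined configuration at each.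

This reaction's class has a card, which rests on 31 reactions of our own computing; each is, as drawn, a [2+2] cycloaddition of a ketene with a carbonyl compound to a beta-lactone, and has a path that joins its two ends; all of them pair a monosubstituted ketene with an aliphatic aldehyde, come from parent structures in which the group on the ketene's end carbon and the group on the aldehyde's carbonyl carbon are varied, and have 9 to 12 non-hydrogen atoms in all. Energies are electronic energies at ωB97M-V/def2-TZVP//B3LYP-D3(BJ)/def2-SVP in the gas phase; a barrier counts from the separated molecules. On the card the middle eight tenths of the barriers run from 11.7 kcal/mol to 23.1 kcal/mol, around a median of 17.9 kcal/mol. Tried on its own members, each left out in turn, the median of the others misses the calculated barrier by 3.3 kcal/mol on the mean; 48% of these estimates lie within two kcal/mol. Left out in its turn, this reaction is given 17.9 kcal/mol. Computed for this reaction itself, the barrier is 15.9 kcal/mol. Among the card's barriers this one lies inside the span that holds eight of ten. The estimate is 2.0 kcal/mol too high; this miss is smaller than the card's mean error, 3.3 kcal/mol. At the saddle point, C5-C4: between 2.10 Å and 2.45 Å in eight of ten of the card's reactions, 2.33 Å by the card's estimate, 2.42 Å in the calculation; C9-O8: between 1.68 Å and 2.10 Å in eight of ten of the card's reactions, 1.83 Å by the card's estimate, 1.69 Å in the calculation. Judged by how far the bond changes have come, the transition state is early.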